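The labels in `CC(=O)OC[C:7]#[N+:3][CH-:4][C:6](C1CC1)=[O:9]>>CC(=O)OC[c:7]1[n:3][cH:4][c:6](C2CC2)[o:9]1` name what has to change. One bond has to be made, C7-O9, and none is marked as broken outright. O9 is the carbonyl oxygen on C6, and C7 is the carbon of the triple bond to N3. C6-O9 drops to a single bond in the ring. C4-C6 gains double-bond character. C7-N3 is drawn triple in the reactant and as a ring bond in the product. The formal charges on N3 and C4 are gone at the product end. The methylene with the ester group stays on C7, and the cyclopropyl ring stays on C6.

The product `CC(=O)OCc1ncc(C2CC2)o1` holds a five-membered ring with one nitrogen and one oxygen in it.

As drawn, from left to right, this step is a ring closure of a C-acyl nitrile ylide to an oxazole.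

The structures fix the bonds, and they leave the energy open. How high is the saddle point on the way to this ring? From which point is that height counted? And what becomes of the number when the geometries stay and the energy is taken at another level?

The height needs a convention. Unless the sentence names something else, read every energy as electronic energy at ωB97M-V/def2-TZVP on geometries from B3LYP-D3(BJ)/def2-SVP in the gas phase and every barrier as measured from the reactant at its lowest located minimum. With that reading, the closure has a barrier of 3.0 kcal/mol above the reactant at its lowest located minimum, in electronic energy at ωB97M-V/def2-TZVP//B3LYP-D3(BJ)/def2-SVP in the gas phase.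

From where else can the count begin? The path has a minimum at its reactant end, a starting point of its own. The saddle point carries a barrier of 2.3 kcal/mol above the minimum at the reactant end of the path, in electronic energy at ωB97M-V/def2-TZVP//B3LYP-D3(BJ)/def2-SVP in the gas phase.

What does each level give on the same structures? With the saddle point and the minima on both sides kept as optimised at B3LYP-D3(BJ)/def2-SVP, the barrier in electronic energy above the reactant at its lowest located minimum in the gas phase comes to 4.6 kcal/mol at B3LYP-D3(BJ)/def2-SVP, 3.2 kcal/mol at B3LYP/6-31G(d), 4.3 kcal/mol at PBE0-D3(BJ)/def2-SVP, 4.2 kcal/mol at ωB97X-D/6-311+G(d,p) and 3.0 kcal/mol at ωB97M-V/def2-TZVP.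

How does each of these stand against the level that supplied the geometries? Take the smaller basis with the older functional to begin with. From B3LYP-D3(BJ)/def2-SVP to B3LYP/6-31G(d)//B3LYP-D3(BJ)/def2-SVP the barrier, counted from the reactant at its lowest located minimum, falls by 1.4 kcal/mol (this shift includes the effect of dropping the dispersion correction); both barriers are in electronic energy in the gas phase. The next comparison concerns the other functional with the same basis: from B3LYP-D3(BJ)/def2-SVP to PBE0-D3(BJ)/def2-SVP//B3LYP-D3(BJ)/def2-SVP the barrier, counted from the reactant at its lowest located minimum, moves by 0.3 kcal/mol: the two values count as about the same; both barriers are in electronic energy in the gas phase. The third comparison brings in the range-separated functional with its own basis: from B3LYP-D3(BJ)/def2-SVP to ωB97X-D/6-311+G(d,p)//B3LYP-D3(BJ)/def2-SVP the barrier, counted from the reactant at its lowest located minimum, moves by 0.4 kcal/mol: the two values count as about the same; both barriers are in electronic energy in the gas phase.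

Where does the step lead, once the ring stands?

The closure has a reaction energy that comes to -35.4 kcal/mol between the minima at the two ends of the path, in electronic energy at B3LYP-D3(BJ)/def2-SVP in the gas phase.

It also has a reaction energy that comes to -42.5 kcal/mol between the minima at the two ends of the path, in electronic energy at ωB97M-V/def2-TZVP//B3LYP-D3(BJ)/def2-SVP in the gas phase.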